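Look with me at what sits on the reacting atoms in `C[C:3](C)([O:9]N)[CH2:7][NH2:1]>>C[C:3](C)([NH2:1])[CH2:7][O:9]N`: C3 carries two methyl groups and an aminooxy group through O9, and its neighbour C7, a methylene carbon, carries the amino group through N1. What changes in this step is this: a carbon-nitrogen bond forms, a carbon-oxygen bond forms, a carbon-nitrogen bond breaks and a carbon-oxygen bond breaks; the class of this step holds steps that start from one molecule, taken from two public data sets and computed anew, that share one pattern of such changes with it. In the steps of one class the same bonds change and the same ones share an atom; the members have at most 10 non-hydrogen atoms. Which molecule do you start from? It is `C[C:3](C)([CH2:7][NH2:1])[O:9]N`, a neutral open-chain molecule with four carbons, two nitrogens and one oxygen. How are the heteroatoms placed? O9 stands between C3 and the terminal nitrogen, which bears two hydrogens, and N1 also bears two hydrogens. C3 bears no hydrogen, and C7 bears two. C3 and C7 are bonded to each other, so the two groups sit on adjacent carbons. Which bonds change? C3-O9 breaks and C7-N1 breaks; C3-N1 forms and C7-O9 forms. What shape do the reacting atoms take at the saddle point? C3, N1, C7 and O9 form a ring of four atoms there. And the product? It is `C[C:3](C)([NH2:1])[CH2:7][O:9]N`, an isomer of the starting molecule: C3 now bears the amino group through N1, and C7 bears the aminooxy group through O9.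

Gas phase, electronic energies, barriers from the minimum at the reactant end of the path; the geometries come from B3LYP-D3(BJ)/def2-SVP. This step's barrier reads 83.2 kcal/mol at B3LYP-D3(BJ)/def2-SVP and 84.0 kcal/mol at ωB97M-V/def2-TZVP, a move by +0.8 kcal/mol. Its class, 107 steps computed alike, has a median of +1.4 kcal/mol for that change, with eight of ten from -1.9 kcal/mol to +6.9 kcal/mol: this step lies inside that span. A median move of +1.4 kcal/mol is less than the scatter around it: the allowance counts for more than the median; for a next step of this class computed alike, add the class's median to its barrier at B3LYP-D3(BJ)/def2-SVP and allow 5.5 kcal/mol either way for the barrier at ωB97M-V/def2-TZVP: the sum lay that near in eight of ten or more of the steps counted. With nothing added this step's barriers at B3LYP-D3(BJ)/def2-SVP and at ωB97M-V/def2-TZVP lie 0.8 kcal/mol apart; the class's median added gives a sum of 84.6 kcal/mol, 0.6 kcal/mol away: within the allowance. The 107 steps counted include this step.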